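What can be told from the reaction alone, `O[C@H]1[C@H](O[C:7](=[CH2:9])C(=O)O)CC(=C[C@H]1O)C(O)=O.[N:3](C)(C)[CH2:2]>>[N:3](C)(C)[CH2:2][CH2:9][C:7](O[C@H]1[C@H](O)[C@@H](C=C(C1)C(=O)O)O)C(=O)O`? At first sight the forecaster judged the dimethylaminomethyl radical to be strongly nucleophilic, because its nitrogen lone pair should raise the singly occupied orbital. The step is an attack of a carbon radical at the unsubstituted end of an alkene that bears a carbonyl group. As drawn, C9 is the methylene carbon of the substrate and C7 is its partner in the double bond. C7 carries a carboxylic acid group and an oxygen that links it to the ring. C2 is the radical carbon on N3. One new bond forms, C9-C2, and C9-C7 drops to a single bond.

What would a reader of these structures need to settle? The forecaster reasoned that the acid group on C7 should lower the acceptor orbital and make C9 a good site for attack. It thought the oxygen on C7 would slightly offset this polar match. It also argued that the oxygen and the acid group should jointly stabilise a radical at C7, and that this stabilisation should be partly felt at the saddle point. From these factors the forecaster inferred an early transition state. In the gas phase the separated partners might lie close to or even above that transition state in electronic energy. The forecaster argued that the attraction gained by the bound pair would be partly lost at the addition geometry, so a positive barrier should remain. It also expected the forming bond to stay long, slightly longer than for a typical alkyl radical adding to a simple alkene.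

Before any height can be judged, its terms have to be fixed: gas-phase electronic energy is meant, measured from the partners' complex. A neural network potential named OrbMol v2 produced coordinates and energies.

How high, then, is the step? The calculation gives a barrier of 5.5 kcal/mol. The blind guess of 4.5 kcal/mol for the barrier was 1.0 kcal/mol too low. What is the energy balance between the two sides? The step has a reaction energy that comes to -22.7 kcal/mol between the two end minima. Only one starting arrangement and conformer of the partners was followed.

Now the geometry, bond by bond. What must be known about C9-C7 is its length in all three structures: C9-C7 at 1.33 Å at the reactant end, C9-C7 at 1.36 Å in the transition state and C9-C7 at 1.48 Å at the end of the path. The same check on the bond from the radical carbon to nitrogen brings N3-C2 at 1.38 Å at the path's start, N3-C2 at 1.37 Å in the transition state and N3-C2 at 1.44 Å at the path's product end. What remains is the new bond itself, with C9-C2 of length 1.55 Å at the path's product end and C9-C2 at 2.37 Å at the saddle point. The forecast of 2.38 Å for C9-C2 turned out 0.01 Å too long. The potential mimics ωB97M-V in def2-TZVPD.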